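`[H]/[O+]=[C-:1]\[CH:8]=[CH:9]/[NH2:5]`

Student: If I quote a barrier for this hydrogen shift, how much does the number depend on the level at which it is evaluated?

Tutor: Start with the bonds. C9-H8 forms and C8-H8 breaks. That is the whole traffic in atoms: the hydrogen H8 leaves C8 and lands on the neighbouring carbon C9. The reactant is `[H]/[O+]=[C-:1]\[CH:8]=[CH:9]/[NH2:5]`, a chain in which C1 carries the protonated oxygen and a formal negative charge, C8 carries H8, and C9 carries the amino nitrogen N5. The product is `O[C:1]#[C:8][CH2:9][NH2:5]`. Read the two drawings side by side. C9-C8 drops to a single bond, and C9 becomes a methylene carbon between N5 and C8. On the other side of C8, the link to C1 is drawn as a triple bond in the product, and the oxygen on C1 is now a plain hydroxyl group with no formal charges left.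

At the saddle point the atoms H8, C8 and C9 form a three-membered ring of reacting atoms, with H8 bridging the two carbons. C1 and N5 lie outside that ring.

Now your question needs some bookkeeping. The saddle point and the minima on both sides of it were optimised at one level only, and every other level is a single point on those structures. A convention comes next: unless something else is named, an energy here is an electronic energy at B3LYP-D3(BJ)/def2-SVP in the gas phase, and a barrier is counted from the minimum at the reactant end of the path.

How high is the climb at the geometry's own level? The hydrogen shift comes out with a 55.0 kcal/mol barrier in electronic energy above the minimum at the reactant end of the path at B3LYP-D3(BJ)/def2-SVP in the gas phase. What do the two ends of the path look like against each other there? The calculation finds a reaction energy of 2.5 kcal/mol in electronic energy between the minima at the two ends of the path at B3LYP-D3(BJ)/def2-SVP in the gas phase.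

What does the dispersion term contribute? Leaving it out yields a 54.6 kcal/mol barrier in electronic energy above the minimum at the reactant end of the path at B3LYP/def2-SVP//B3LYP-D3(BJ)/def2-SVP in the gas phase. Put as a shift, at B3LYP-D3(BJ)/def2-SVP, in electronic energy, the D3(BJ) dispersion term moves the barrier, counted from the minimum at the reactant end of the path, by 0.4 kcal/mol, which counts as about the same. For the two ends of the path this level has a reaction energy of 1.7 kcal/mol in electronic energy between the minima at the two ends of the path at B3LYP/def2-SVP//B3LYP-D3(BJ)/def2-SVP in the gas phase.

Next come the two levels with the triple-zeta basis set. What does the first of them make of the same saddle point? It returns a 55.2 kcal/mol barrier in electronic energy above the minimum at the reactant end of the path at M06-2X/def2-TZVP//B3LYP-D3(BJ)/def2-SVP in the gas phase. Against the geometry's own level, in electronic energy in the gas phase, the change from B3LYP-D3(BJ)/def2-SVP to M06-2X/def2-TZVP//B3LYP-D3(BJ)/def2-SVP moves the barrier, counted from the minimum at the reactant end of the path, by 0.2 kcal/mol, which counts as about the same. The product end is where you must watch the sign, with a reaction energy of -4.2 kcal/mol in electronic energy between the minima at the two ends of the path at M06-2X/def2-TZVP//B3LYP-D3(BJ)/def2-SVP in the gas phase.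

And the last level? Here the shift of H8 carries a 56.9 kcal/mol barrier in electronic energy above the minimum at the reactant end of the path at ωB97M-V/def2-TZVP//B3LYP-D3(BJ)/def2-SVP in the gas phase. The two minima are separated by a reaction energy of -0.2 kcal/mol in electronic energy between the minima at the two ends of the path at ωB97M-V/def2-TZVP//B3LYP-D3(BJ)/def2-SVP in the gas phase. As for the barrier's shift, in electronic energy in the gas phase, the change from B3LYP-D3(BJ)/def2-SVP to ωB97M-V/def2-TZVP//B3LYP-D3(BJ)/def2-SVP raises the barrier, counted from the minimum at the reactant end of the path, by 1.9 kcal/mol.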